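`CO[C:2](=[CH2:8])[O:1][CH2:9][C:3](c1ccncc1)=[CH2:7]`

Both reactions move the same six atoms in the same way, and the methoxy group on C2 stays in place. The 4-pyridyl member shows the change as drawn: `CO[C:2](=[CH2:8])[O:1][CH2:9][C:3](c1ccncc1)=[CH2:7]>>CO[C:2]([CH2:8][CH2:7][C:3](c1ccncc1)=[CH2:9])=[O:1]`. In each reaction, C8-C7 forms and O1-C9 breaks; C2-O1 rises to a double bond, C9-C3 rises to a double bond, C8-C2 drops to a single bond and C3-C7 drops to a single bond. One group differs, the one on C3: a 4-pyridyl group, joined through carbon, in `CO[C:2](=[CH2:8])[O:1][CH2:9][C:3](c1ccncc1)=[CH2:7]`, and a phenoxy group, joined through oxygen, in `CO[C:2]([O:1][CH2:9][C:3](Oc1ccccc1)=[CH2:7])=[CH2:8]`. C3 is bonded to C7, which gains a bond, and to C9, which loses one. The group thus sits on the atom between those two reacting ends.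

What does this exchange do to the barrier? Does it touch the forming bond, the breaking bond, or the charges on C7 and C9? As for the energies, unless something else is named, an energy here is an electronic energy at ωB97M-V/def2-TZVP on geometries from B3LYP-D3(BJ)/def2-SVP in the gas phase and a barrier is counted from the reactant at its lowest located minimum. From the 4-pyridyl member to the phenoxy member the barrier in electronic energy above the reactant at its lowest located minimum at ωB97M-V/def2-TZVP//B3LYP-D3(BJ)/def2-SVP in the gas phase goes up by 3.1 kcal/mol, from 25.9 kcal/mol to 29.0 kcal/mol.

The transition states come next, and charges are IAO charges and bond orders are Wiberg bond orders in the IAO basis, at B3LYP-D3(BJ)/def2-SVP. The six reacting atoms form a boat-shaped ring at the transition state of each member. Along the path, the transition state is early in both members. How far have the bonds and the atoms at the ends of the new bond system come? The two members are about the same in the mean share of their change in bond order that the two forming and breaking bonds have made, the charge on C8 and the charge on O1, all at the transition state.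

The breaking bond starts at C9, the neighbour of C3, and it is the next one to ask about. At the transition state of the phenoxy member, O1-C9 is further along than C8-C7. How evenly do the bonds change? The synchronicity at the transition state of the phenoxy member, 0.64, is smaller than that at the transition state of the 4-pyridyl member, 0.79.

Where does the step end? The reaction energy in electronic energy between the reactant and the product, each at its lowest located minimum at ωB97M-V/def2-TZVP//B3LYP-D3(BJ)/def2-SVP in the gas phase for the 4-pyridyl member, -37.2 kcal/mol, is higher than that for the phenoxy member, -38.7 kcal/mol. For comparison, the barrier in electronic energy above the reactant at its lowest located minimum at B3LYP-D3(BJ)/def2-SVP in the gas phase for the 4-pyridyl member, 21.3 kcal/mol, and that for the phenoxy member, 22.1 kcal/mol, are about the same.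

The two neighbours of C3 remain. At C9, the charge on C9 at the transition state of the 4-pyridyl member, -0.09 e, is more positive than that at the transition state of the phenoxy member, -0.14 e. At C7, the charge on C7 at the transition state of the 4-pyridyl member, -0.22 e, is more positive than that at the transition state of the phenoxy member, -0.29 e.

Does the charge on C7 at the transition state go along with the barrier?

In this pair the lower barrier in electronic energy above the reactant at its lowest located minimum at ωB97M-V/def2-TZVP//B3LYP-D3(BJ)/def2-SVP in the gas phase goes with the less negative charge on C7 at the transition state.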